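A: Start with the structure, `CC(C)(C)O/[CH:9]=[CH:4]/[O:5][CH2:7]/[CH:6]=[CH:1]\C`. C9 carries the tert-butoxy group and is doubly bonded to C4. C4 is bonded to the ether oxygen O5, and O5 to the methylene carbon C7. C7 leads on to the alkene carbons C6 and C1, and C1 bears a methyl group.

B: So the chain from C9 round to C1 holds six atoms. What happens at its ends?

A: C9-C1 forms. O5-C7 breaks. C4-O5 rises to a double bond, giving the aldehyde, and C7-C6 rises to a double bond, giving the terminal vinyl group. C9-C4 drops to a single bond, and C6-C1 drops to a single bond. The outcome is `CC(C)(C)O[C@H:9]([C@@H:1](C)[CH:6]=[CH2:7])[CH:4]=[O:5]`, with two new stereocentres at C9 and C1.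

B: And the shape at the saddle point?

A: There the reacting atoms form a ring of six atoms, in a boat arrangement.

B: How high is the barrier, and how much does the number depend on the level chosen? State the convention before any energy.

A: Here it is: what follows is electronic energy at B3LYP-D3(BJ)/def2-SVP in the gas phase wherever nothing else is named, with each barrier counted from the reactant at its lowest located minimum. The saddle point and both minima were optimised there, and the search ends with a barrier in electronic energy above the reactant at its lowest located minimum at B3LYP-D3(BJ)/def2-SVP in the gas phase that comes to 26.8 kcal/mol.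

B: What does the step give back?

A: The two sides are separated by a -17.3 kcal/mol reaction energy in electronic energy between the separate, relaxed molecules of the two sides at B3LYP-D3(BJ)/def2-SVP in the gas phase.

B: Now single points on those structures. Begin with the level nearest in name.

A: That single point yields a barrier in electronic energy above the reactant at its lowest located minimum at B3LYP-D3(BJ)/6-31G(d)//B3LYP-D3(BJ)/def2-SVP in the gas phase that comes to 25.9 kcal/mol. Against the geometry's own level, going from B3LYP-D3(BJ)/def2-SVP to B3LYP-D3(BJ)/6-31G(d)//B3LYP-D3(BJ)/def2-SVP, in electronic energy in the gas phase, moves the barrier, counted from the reactant at its lowest located minimum, by 0.9 kcal/mol, which counts as about the same.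

B: Next name, same basis set?

A: This level returns a barrier in electronic energy above the reactant at its lowest located minimum at M06-2X/6-31G(d)//B3LYP-D3(BJ)/def2-SVP in the gas phase that comes to 36.7 kcal/mol. As for the shift, going from B3LYP-D3(BJ)/def2-SVP to M06-2X/6-31G(d)//B3LYP-D3(BJ)/def2-SVP, in electronic energy in the gas phase, raises the barrier, counted from the reactant at its lowest located minimum, by 9.9 kcal/mol.

B: Its reaction energy?

A: The calculation finds a -17.9 kcal/mol reaction energy in electronic energy between the separate, relaxed molecules of the two sides at M06-2X/6-31G(d)//B3LYP-D3(BJ)/def2-SVP in the gas phase.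

B: Then the pair that share one name and differ in basis set.

A: For one of them, going from B3LYP-D3(BJ)/def2-SVP to ωB97X-D/def2-SVP//B3LYP-D3(BJ)/def2-SVP, in electronic energy in the gas phase, raises the barrier, counted from the reactant at its lowest located minimum, by 8.8 kcal/mol. For the other, going from B3LYP-D3(BJ)/def2-SVP to ωB97X-D/def2-TZVP//B3LYP-D3(BJ)/def2-SVP, in electronic energy in the gas phase, raises the barrier, counted from the reactant at its lowest located minimum, by 7.6 kcal/mol.

B: One level remains. What barrier does it give?

A: Its single point comes out as a barrier in electronic energy above the reactant at its lowest located minimum at PBE0-D3(BJ)/def2-TZVP//B3LYP-D3(BJ)/def2-SVP in the gas phase that comes to 30.2 kcal/mol.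

B: And the shift?

A: For this last level, going from B3LYP-D3(BJ)/def2-SVP to PBE0-D3(BJ)/def2-TZVP//B3LYP-D3(BJ)/def2-SVP, in electronic energy in the gas phase, raises the barrier, counted from the reactant at its lowest located minimum, by 3.4 kcal/mol.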